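`C/[N+:6]([CH2-:4])=[CH:1]\[C:5](C)=O.CC[C:2]#[CH:8]`

Two bonds have to be made in this step, C1-C2 and C4-C8, and the drawing marks none for breaking: `C/[N+:6]([CH2-:4])=[CH:1]\[C:5](C)=O.CC[C:2]#[CH:8]>>CC[C:2]1=[CH:8][CH2:4][N:6](C)[C@H:1]1[C:5](C)=O`. The step drawn here, read from left to right, is a 1,3-dipolar cycloaddition of an azomethine ylide to an alkyne.

Take the two partners one at a time. The azomethine ylide `C/[N+:6]([CH2-:4])=[CH:1]\[C:5](C)=O` has three heavy atoms at its reacting core: C4, a methylene end drawn with a minus sign, is joined to N6, which is drawn with a plus sign and carries a methyl group, and N6 is double-bonded to C1. C1 carries one hydrogen and the carbonyl carbon C5, which in turn bears a methyl group and the oxygen. The alkyne `CC[C:2]#[CH:8]` is unsymmetrical: C2 carries the ethyl group, C8 carries the terminal hydrogen, and C2-C8 is drawn as a triple bond. C1 and C4 are thus the two ends of the ylide that the new bonds reach, and each of them finds a different alkyne carbon.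

The product `CC[C:2]1=[CH:8][CH2:4][N:6](C)[C@H:1]1[C:5](C)=O` contains a five-membered ring that includes the nitrogen with its methyl group. C2-C8 is drawn there as a double bond and C1-N6 as a single bond, and C1 is a stereocentre that carries the carbonyl group. The height of the barrier and the position of the transition state remain open in the drawing.

In what comes, the level is B3LYP-D3(BJ)/def2-SVP in the gas phase and the energies are given in electronic energy, unless something else is named; a barrier is counted from the complex of the two partners. Throughout, the bond orders are of Wiberg's kind, in the IAO basis and the charges are IAO charges.

The atoms to watch along the path are the two pairs C1 and C2, C4 and C8. 2% into the stretch of the path in which the bonds change, the electronic energy at B3LYP-D3(BJ)/def2-SVP in the gas phase stands at 4.7 kcal/mol above the complex of the two partners; C1-C2 is 2.83 Å long (bond order 0.05), C4-C8 is 2.69 Å long (0.07).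

The shape of the transition state is s-cis, with the oxygen of the carbonyl group on C1 on the same side of its bond to C1 as the double bond to N6. Where on the path does this transition state lie? The transition state is reached at 31% of the stretch of the path in which the bonds change. How high does it stand? The calculation finds a barrier of 9.2 kcal/mol at B3LYP-D3(BJ)/def2-SVP in the gas phase, in electronic energy, above the complex of the two partners. Beside it stands a barrier of 10.9 kcal/mol at ωB97M-V/def2-TZVP//B3LYP-D3(BJ)/def2-SVP in the gas phase, in electronic energy, above the complex of the two partners. Is the transition state early or late by its bonds? Early or late is judged here by the bond orders: on average the two forming bonds have come 24% of their way at the transition state (early under 40%, late over 60%), which makes it early; the place on the way, in per cent of the stretch, is a second measure. The path has a single stage.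

Further along the path, C1 and C2, C4 and C8 are again the atoms to read. 51% into the stretch of the path in which the bonds change, the electronic energy at B3LYP-D3(BJ)/def2-SVP in the gas phase stands at 1.7 kcal/mol above the complex of the two partners; C1-C2 is 2.35 Å long (bond order 0.42), C4-C8 is 1.93 Å long (0.67). At 51% of that stretch the path is not yet at its end: the energy there lies 62.6 kcal/mol above the minimum at the product end of the path. The calculation assigns the step a -60.9 kcal/mol reaction energy at B3LYP-D3(BJ)/def2-SVP in the gas phase, in electronic energy, between the minima at the two ends of the path.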